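In `C[C@@H]1[CH2:2][C@@H:4]1[C@@H:7](C)[OH:9]>>C[C@@H]1[CH2:2][C@@H:7](C)[CH:4]1[OH:9]`, C7-C2 and O9-C4 form while C4-C2 and C7-O9 break. The bonds that change in this step: a carbon-carbon bond forms, a carbon-oxygen bond forms, a carbon-carbon bond breaks and a carbon-oxygen bond breaks; the members of its class, steps that start from one molecule, drawn from two public data sets and recomputed here, share this pattern. Of a structure only the changing bonds, and which of them have an atom in common, decide on membership; 10 non-hydrogen atoms is the largest member's size. The reactant is a secondary alcohol built on a cyclopropane. Its three-membered ring consists of C2, C4 and an unlabelled carbon that carries a methyl group. C2 is the methylene carbon of the ring, with two hydrogens, and C4 is a ring methine carbon, with one hydrogen, that carries the side chain through C7. C7 stands outside the ring and bears a methyl group, one hydrogen and the hydroxyl oxygen O9. The reacting atoms lie in a chain, O9 bonded to C7, C7 to C4 and C4 to C2. At the saddle point these four atoms form a ring. The product is a cyclobutanol: C7 is now a member of a four-membered carbon ring, bonded to both C2 and C4, and bears its methyl group and one hydrogen, while C4 bears the hydroxyl oxygen O9 and one hydrogen, and C2 links C7 to the methyl-bearing ring carbon. Barriers from the minimum at the reactant end of the path, in electronic energy, in the gas phase, on geometries optimised at B3LYP-D3(BJ)/def2-SVP. +4.8 kcal/mol: by so much this step's barrier moves from B3LYP-D3(BJ)/def2-SVP, 89.3 kcal/mol, to ωB97M-V/def2-TZVP, 94.1 kcal/mol. In its class, 95 steps computed alike, the same change comes to +4.9 kcal/mol in the median and to between +1.5 kcal/mol and +8.1 kcal/mol in eight of ten: this step lies inside that span. For a next step of this class computed alike, add the class's median to its barrier at B3LYP-D3(BJ)/def2-SVP and allow 3.4 kcal/mol either way for the barrier at ωB97M-V/def2-TZVP: in the class itself that held for eight of ten or more of the steps. Left as it stands, this step's 89.3 kcal/mol at B3LYP-D3(BJ)/def2-SVP lies 4.8 kcal/mol from its barrier at ωB97M-V/def2-TZVP; the class's median added gives a sum of 94.2 kcal/mol, 0.1 kcal/mol away: within the allowance. This step is one of the 95 steps counted.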